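Start with the groups around the reacting atoms, as drawn: `COC[N+:2]([BH-:9](C)C)=[CH2:4]>>COC[N:2]([B:9](C)C)[CH3:4]`. N2 carries a methoxymethyl group, a methylene joined through oxygen to a methyl. B9 sits directly on N2 and carries two methyl groups plus H9. C4 is a methylene end with two hydrogens of its own, double-bonded to N2. Formal charges in the reactant: plus on N2, minus on B9. This is one molecule, an imine nitrogen holding a dimethylborane unit through B9-N2, and the hydrogen on boron and the methylene carbon both hang on that same nitrogen. H9 shifts from B9 to C4: B9-H9 breaks, H9-C4 forms, and C4-N2 drops to a single bond. In the product, C4 is a methyl group on N2, B9 bears no hydrogen, and neither N2 nor B9 carries a formal charge.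

A card (a summary in numbers, counted over reactions of one class) of this reaction's class rests on 37 reactions that we have computed ourselves; each is, as drawn, a hydride shift from boron to carbon in the Lewis adduct of a borane and an imine; these reactions all start from the adduct of borane or dimethylborane and an imine of formaldehyde, and have their barrier counted from that adduct, not from the free reactants. A barrier counts from the minimum at the reactant end of the path; all energies are electronic, at ωB97M-V/def2-TZVP//B3LYP-D3(BJ)/def2-SVP in the gas phase. The card's barriers: median 25.5 kcal/mol; eight in ten from 22.3 kcal/mol to 27.5 kcal/mol. For a member left out, the estimate by the others' median lies 1.9 kcal/mol from its calculated barrier on the mean; it comes within two kcal/mol for 68% of the members. Made without this reaction, the estimate is 25.4 kcal/mol. Calculated, this reaction's barrier is 27.1 kcal/mol. Of the card's barriers eight in ten fill a range, and this one lies inside it. The estimate missed by 1.7 kcal/mol, too low; that is about as large as the card's mean error of 1.9 kcal/mol. At the saddle point, H9-C4 spans 1.89 Å to 2.07 Å over the card's middle eight tenths, is estimated at 1.95 Å and calculated at 1.96 Å; B9-H9 spans 1.25 Å to 1.27 Å over the card's middle eight tenths, is estimated at 1.26 Å and calculated at 1.27 Å.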